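I start with the bonds in `C1CC1[N+:9](=[CH2:6])[O-:7].CN(C)[CH:2]=[CH2:5]>>CN(C)[C@@H:2]1[CH2:6][N:9](C2CC2)[O:7][CH2:5]1`: C6-C2 has to form and O7-C5 has to form. As drawn, no bond breaks outright. C6-N9 drops to a single bond. C2-C5 drops to a single bond. As drawn, from left to right, this step is a 1,3-dipolar cycloaddition of a nitrone to an alkene.

Now the atoms. C2 carries the dimethylamino group, and C5 is the bare methylene end of the alkene. C6 is the methylene end of the nitrone. N9 carries the cyclopropyl ring and the formal plus charge, and O7 carries the formal minus charge. C6 joins C2, and O7 joins C5. In the product, C2, C6, N9, O7 and C5 make a five-membered ring, with the dimethylamino group on C2 and the cyclopropyl ring on N9.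

At the saddle point the reacting atoms form a ring of five atoms, and its shape is exo. The saddle point and the minima on both sides were optimised at B3LYP-D3(BJ)/def2-SVP. Every other level I take is a single point on those geometries.

How high is the barrier at that level? What is the reaction energy? And how far do those numbers differ from one level to another? I take them in order.

Unless something else is named, barriers are counted from the separated molecules and given in electronic energy, in the gas phase, at B3LYP-D3(BJ)/def2-SVP. For this step the calculation gives a barrier of 19.8 kcal/mol at B3LYP-D3(BJ)/def2-SVP in the gas phase, in electronic energy, above the separated molecules. For the whole step I write down a -21.5 kcal/mol reaction energy at B3LYP-D3(BJ)/def2-SVP in the gas phase, in electronic energy, between the separate, relaxed molecules of the two sides. That pair is my reference.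

I keep the functional and take the basis sets one after another. The next level is B3LYP-D3(BJ)/6-31G(d). Its single point carries a barrier of 18.3 kcal/mol at B3LYP-D3(BJ)/6-31G(d)//B3LYP-D3(BJ)/def2-SVP in the gas phase, in electronic energy, above the separated molecules. For the step as a whole I note a -24.9 kcal/mol reaction energy at B3LYP-D3(BJ)/6-31G(d)//B3LYP-D3(BJ)/def2-SVP in the gas phase, in electronic energy, between the separate, relaxed molecules of the two sides. With B3LYP-D3(BJ)/def2-SVP as the reference, B3LYP-D3(BJ)/6-31G(d)//B3LYP-D3(BJ)/def2-SVP gives a barrier, counted from the separated molecules, that is 1.5 kcal/mol lower, in electronic energy in the gas phase.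

Then comes B3LYP-D3(BJ)/def2-TZVP. I read off a barrier of 23.8 kcal/mol at B3LYP-D3(BJ)/def2-TZVP//B3LYP-D3(BJ)/def2-SVP in the gas phase, in electronic energy, above the separated molecules. Beside it goes a -15.9 kcal/mol reaction energy at B3LYP-D3(BJ)/def2-TZVP//B3LYP-D3(BJ)/def2-SVP in the gas phase, in electronic energy, between the separate, relaxed molecules of the two sides. With B3LYP-D3(BJ)/def2-SVP as the reference, B3LYP-D3(BJ)/def2-TZVP//B3LYP-D3(BJ)/def2-SVP gives a barrier, counted from the separated molecules, that is 4.0 kcal/mol higher, in electronic energy in the gas phase.

Now I leave that functional. Three levels remain, and I take them one at a time.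

I begin with M06-2X/6-311+G(d,p). This single point has a barrier of 22.7 kcal/mol at M06-2X/6-311+G(d,p)//B3LYP-D3(BJ)/def2-SVP in the gas phase, in electronic energy, above the separated molecules. The two sides of the step are then separated by a -27.4 kcal/mol reaction energy at M06-2X/6-311+G(d,p)//B3LYP-D3(BJ)/def2-SVP in the gas phase, in electronic energy, between the separate, relaxed molecules of the two sides. With B3LYP-D3(BJ)/def2-SVP as the reference, M06-2X/6-311+G(d,p)//B3LYP-D3(BJ)/def2-SVP gives a barrier, counted from the separated molecules, that is 2.9 kcal/mol higher, in electronic energy in the gas phase.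

Next is ωB97M-V/def2-TZVP. On the same geometries I get a barrier of 23.5 kcal/mol at ωB97M-V/def2-TZVP//B3LYP-D3(BJ)/def2-SVP in the gas phase, in electronic energy, above the separated molecules. The step as a whole comes with a -27.2 kcal/mol reaction energy at ωB97M-V/def2-TZVP//B3LYP-D3(BJ)/def2-SVP in the gas phase, in electronic energy, between the separate, relaxed molecules of the two sides. With B3LYP-D3(BJ)/def2-SVP as the reference, ωB97M-V/def2-TZVP//B3LYP-D3(BJ)/def2-SVP gives a barrier, counted from the separated molecules, that is 3.7 kcal/mol higher, in electronic energy in the gas phase.

That leaves ωB97X-D/def2-TZVP. Its single point yields a barrier of 25.3 kcal/mol at ωB97X-D/def2-TZVP//B3LYP-D3(BJ)/def2-SVP in the gas phase, in electronic energy, above the separated molecules. Alongside stands a -23.9 kcal/mol reaction energy at ωB97X-D/def2-TZVP//B3LYP-D3(BJ)/def2-SVP in the gas phase, in electronic energy, between the separate, relaxed molecules of the two sides. With B3LYP-D3(BJ)/def2-SVP as the reference, ωB97X-D/def2-TZVP//B3LYP-D3(BJ)/def2-SVP gives a barrier, counted from the separated molecules, that is 5.5 kcal/mol higher, in electronic energy in the gas phase.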